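Pair to keep straight. The difluoromethyl member: `C[C:6]1(C)[CH:2]=[CH:3][C:1](C(F)F)=[CH:7][S:9]1>>C[C:6](C)=[CH:2]/[CH:3]=[C:1](/C(F)F)[CH:7]=[S:9]`. The ethyl member: `CC[C:1]1=[CH:7][S:9][C:6](C)(C)[CH:2]=[CH:3]1>>CC/[C:1]([CH:7]=[S:9])=[CH:3]/[CH:2]=[C:6](C)C`.

The pair shown is made of two reactions of a single class: from left to right as drawn, a six-electron ring opening of a 2H-thiopyran, in which the bond from sulfur to the saturated ring carbon breaks, to an open-chain thiocarbonyl compound with a cis middle double bond each time.

One change separates the two structures: the group on C1, a difluoromethyl group in the difluoromethyl member and an ethyl group in the ethyl member. Each left-hand side is a six-membered ring with one sulfur atom in it. Its ring atoms run S9, C7, C1, C3, C2, C6 and back to S9, and C6 carries two methyl groups. Each right-hand side is an open chain, with S9 at one end and C6 with its two methyl groups at the other. The bond changes are the same for both members. S9-C6 breaks, and the ring is gone. S9-C7 rises to a double bond, C6-C2 rises to a double bond, and C3-C1 rises to a double bond. C2-C3 drops to a single bond, and C1-C7 drops to a single bond. The changed group stands on C1 on both sides, and C1 is itself an atom of two of those changing bonds, C3-C1 and C1-C7. On each side C1 lies two bonds from S9 and three from C6.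

Either member's reaction energy is a difference between the reactant and the product, each at its lowest located minimum: right-hand side less left-hand side; only the level changes; the reaction energies stay electronic and in the gas phase; the same structures, those optimised at B3LYP-D3(BJ)/def2-SVP, are used at both levels; which member has the lower, that is the more negative, reaction energy is said only for differences above 1.0 kcal/mol.

Taken at B3LYP-D3(BJ)/def2-SVP, the reaction energy is 12.2 kcal/mol in the difluoromethyl member's case and 10.5 kcal/mol in the ethyl member's: the ethyl member is lower in reaction energy by 1.7 kcal/mol.

The difluoromethyl member has a reaction energy of 12.3 kcal/mol at B3LYP-D3(BJ)/def2-TZVP, the ethyl member one of 10.3 kcal/mol; the two differ by 2.0 kcal/mol, with the ethyl member the lower.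

The difference, the ethyl member's reaction energy less the difluoromethyl member's, is itself a reaction energy: that of a formal exchange, the ethyl member's reaction run forwards and the difluoromethyl member's run backwards.

The shifts from B3LYP-D3(BJ)/def2-SVP to B3LYP-D3(BJ)/def2-TZVP are +0.1 kcal/mol (the difluoromethyl member) and -0.2 kcal/mol (the ethyl member); the difference reads -1.7 kcal/mol at B3LYP-D3(BJ)/def2-SVP and -2.0 kcal/mol at B3LYP-D3(BJ)/def2-TZVP and so changes by 0.3 kcal/mol.

For 263 pairs from 242 reactions of the class, the median shift of a reaction energy is 0.6 kcal/mol in size, the median change of a difference 0.4 kcal/mol; eight in ten differences change by 0.7 kcal/mol or less; a lower member is named at B3LYP-D3(BJ)/def2-SVP in 222 pairs; at B3LYP-D3(BJ)/def2-TZVP that member stays lower in 216, gives way in none, and the call is too close in 6; this pair was itself counted.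

For one more pair from the class, carry the difference at B3LYP-D3(BJ)/def2-SVP over unchanged; eight times out of ten the difference at B3LYP-D3(BJ)/def2-TZVP lies within 0.7 kcal/mol of that; the lower member stays the lower in 216 of 222 pairs that can be ranked; for a single reaction energy the median shift is 0.6 kcal/mol, above the difference's 0.4 kcal/mol yet under two times that; what is measured is the change of level, not the error of either level.

Held against that rule, this pair's difference changes by 0.3 kcal/mol, within the rule's 0.7 kcal/mol; at B3LYP-D3(BJ)/def2-SVP as at B3LYP-D3(BJ)/def2-TZVP, the lower reaction energy belongs to the ethyl member.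

How often such an estimate holds was counted on some computed cases of the class; for further cases it may hold less often.

B3LYP-D3(BJ)/def2-TZVP puts the reaction energies too low: on the same geometries ωB97M-V/def2-TZVP gives +19.1 kcal/mol for the difluoromethyl member and +17.5 kcal/mol for the ethyl member.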